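In the step drawn as `CO[C:4](=[CH2:8])/[C:2](C(F)(F)F)=[CH:1]\[CH3:9]>>CO/[C:4]([CH3:8])=[C:2](\C(F)(F)F)[CH:1]=[CH2:9]`, a methoxy group sits on C4 and a trifluoromethyl group on C2, and these two carbons are bonded to each other. C4 also carries the methylene end C8, joined to it by a double bond. C2 is joined by a double bond to C1, and C1 bears the methyl carbon C9, which holds H9. The five carbons C9, C1, C2, C4 and C8 form an open chain. Comparing the two sides of the reaction, H9-C9 breaks and H9-C8 forms. C1-C2 drops to a single bond and C2-C4 rises to a double bond. C4-C8 drops to a single bond and C9-C1 rises to a double bond. The methoxy group stays on C4 and the trifluoromethyl group stays on C2.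

As drawn, from left to right, this step is a [1,5]-sigmatropic hydrogen shift.

The saddle point and the minima on both sides were optimised at B3LYP-D3(BJ)/def2-SVP, and every other level here is a single point on those geometries. How high is the barrier at each level, and how far does each value lie from that of the geometry's own level? Here the level is B3LYP-D3(BJ)/def2-SVP in the gas phase, energies are told in electronic energy and a barrier is measured from the reactant at its lowest located minimum, save where something else is named. The geometry's own level yields a barrier of 34.7 kcal/mol at B3LYP-D3(BJ)/def2-SVP in the gas phase, in electronic energy, above the reactant at its lowest located minimum. The single point that leaves out the dispersion term yields a barrier of 35.2 kcal/mol at B3LYP/def2-SVP//B3LYP-D3(BJ)/def2-SVP in the gas phase, in electronic energy, above the reactant at its lowest located minimum. A change of basis set alone gives a barrier of 36.2 kcal/mol at B3LYP-D3(BJ)/def2-TZVP//B3LYP-D3(BJ)/def2-SVP in the gas phase, in electronic energy, above the reactant at its lowest located minimum. A change of both functional and basis set gives a barrier of 38.8 kcal/mol at M06-2X/6-31G(d)//B3LYP-D3(BJ)/def2-SVP in the gas phase, in electronic energy, above the reactant at its lowest located minimum.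

Now the reaction energies, taken in the same order of levels. The geometry's own level yields a reaction energy of 4.0 kcal/mol at B3LYP-D3(BJ)/def2-SVP in the gas phase, in electronic energy, between the reactant and the product, each at its lowest located minimum. The single point that leaves out the dispersion term yields a reaction energy of 4.2 kcal/mol at B3LYP/def2-SVP//B3LYP-D3(BJ)/def2-SVP in the gas phase, in electronic energy, between the reactant and the product, each at its lowest located minimum. The change of basis set gives a reaction energy of 4.0 kcal/mol at B3LYP-D3(BJ)/def2-TZVP//B3LYP-D3(BJ)/def2-SVP in the gas phase, in electronic energy, between the reactant and the product, each at its lowest located minimum. The change of both functional and basis set gives a reaction energy of 4.4 kcal/mol at M06-2X/6-31G(d)//B3LYP-D3(BJ)/def2-SVP in the gas phase, in electronic energy, between the reactant and the product, each at its lowest located minimum.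

What remains is the distance of each barrier from the value at the geometry's own level. For the dispersion term, at B3LYP-D3(BJ)/def2-SVP, in electronic energy, the D3(BJ) dispersion term moves the barrier, counted from the reactant at its lowest located minimum, by 0.5 kcal/mol: the two values count as about the same. For the change of basis set, with B3LYP-D3(BJ)/def2-SVP as the reference, B3LYP-D3(BJ)/def2-TZVP//B3LYP-D3(BJ)/def2-SVP gives a barrier, counted from the reactant at its lowest located minimum, that is 1.5 kcal/mol higher, in electronic energy in the gas phase. For the change of both functional and basis set, with B3LYP-D3(BJ)/def2-SVP as the reference, M06-2X/6-31G(d)//B3LYP-D3(BJ)/def2-SVP gives a barrier, counted from the reactant at its lowest located minimum, that is 4.1 kcal/mol higher, in electronic energy in the gas phase.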